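A: The bonds to make and break can be read from `C[N+:6](=[CH2:7])[C-:5](C#N)[C:9](C)=[O:1]>>C[N:6]1[CH2:7][O:1][C:9](C)=[C:5]1C#N`. C7-O1 forms, and every pair of atoms bonded on the left stays bonded on the right.

B: So nothing breaks outright. What becomes of the double bonds on the left?

A: N6-C7 drops to a single bond. C9-O1 drops to a single bond. C5-C9 rises to a double bond.

B: And the formal charges?

A: The left side carries a plus on N6 and a minus on C5. The right side carries neither.

B: What does the new bond close?

A: C7 is joined to O1, so a ring closes through O1, C9, C5, N6 and C7, five atoms in all. C5 keeps the cyano group, C9 keeps its methyl group, and N6 keeps its methyl group.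

B: The step drawn here, read from left to right, is a ring closure of an acyl azomethine ylide to a 4-oxazoline.

A: The saddle point and the minima on both sides were optimised at B3LYP-D3(BJ)/def2-SVP. Every other level here is a single point on those geometries.

B: Then three questions are open. How high is the barrier at the geometry's own level? How far does the number differ at each of the other levels? What separates the two sides in energy?

A: Unless something else is named, an energy here is an electronic energy at B3LYP-D3(BJ)/def2-SVP in the gas phase, and a barrier is counted from the reactant at its lowest located minimum.

B: Take the shifts ahead of the barriers. What does the dispersion term do?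

A: At B3LYP-D3(BJ)/def2-SVP, in electronic energy, the D3(BJ) dispersion term moves the barrier, counted from the reactant at its lowest located minimum, by 0.1 kcal/mol, which counts as about the same.

B: Which level comes next?

A: Set against B3LYP-D3(BJ)/def2-SVP, PBE0-D3(BJ)/def2-SVP//B3LYP-D3(BJ)/def2-SVP lowers the barrier, counted from the reactant at its lowest located minimum, by 1.2 kcal/mol, both in electronic energy in the gas phase.

B: Keep that functional and change the basis set. What then?

A: Set against B3LYP-D3(BJ)/def2-SVP, PBE0-D3(BJ)/def2-TZVP//B3LYP-D3(BJ)/def2-SVP lowers the barrier, counted from the reactant at its lowest located minimum, by 1.6 kcal/mol, both in electronic energy in the gas phase.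

B: And with another functional?

A: Two levels remain. Set against B3LYP-D3(BJ)/def2-SVP, ωB97M-V/def2-TZVP//B3LYP-D3(BJ)/def2-SVP lowers the barrier, counted from the reactant at its lowest located minimum, by 2.0 kcal/mol, both in electronic energy in the gas phase. For the other one, set against B3LYP-D3(BJ)/def2-SVP, ωB97X-D/6-311+G(d,p)//B3LYP-D3(BJ)/def2-SVP lowers the barrier, counted from the reactant at its lowest located minimum, by 1.3 kcal/mol, both in electronic energy in the gas phase.

B: Now the barriers themselves, in the same order of levels.

A: With the saddle point and the minima on both sides kept as optimised at B3LYP-D3(BJ)/def2-SVP, the barrier in electronic energy above the reactant at its lowest located minimum in the gas phase comes to 9.6 kcal/mol at B3LYP-D3(BJ)/def2-SVP, 9.5 kcal/mol at B3LYP/def2-SVP, 8.4 kcal/mol at PBE0-D3(BJ)/def2-SVP, 8.0 kcal/mol at PBE0-D3(BJ)/def2-TZVP, 7.6 kcal/mol at ωB97M-V/def2-TZVP and 8.3 kcal/mol at ωB97X-D/6-311+G(d,p).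

B: Now the reaction energies, level by level.

A: The step carries a reaction energy in electronic energy between the separate, relaxed molecules of the two sides at B3LYP-D3(BJ)/def2-SVP in the gas phase that comes to -3.0 kcal/mol. Beside it stands a reaction energy in electronic energy between the separate, relaxed molecules of the two sides at B3LYP/def2-SVP//B3LYP-D3(BJ)/def2-SVP in the gas phase that comes to -3.7 kcal/mol. Next comes a reaction energy in electronic energy between the separate, relaxed molecules of the two sides at PBE0-D3(BJ)/def2-SVP//B3LYP-D3(BJ)/def2-SVP in the gas phase that comes to -7.4 kcal/mol. The change of basis set brings a reaction energy in electronic energy between the separate, relaxed molecules of the two sides at PBE0-D3(BJ)/def2-TZVP//B3LYP-D3(BJ)/def2-SVP in the gas phase that comes to -7.7 kcal/mol. Then comes a reaction energy in electronic energy between the separate, relaxed molecules of the two sides at ωB97M-V/def2-TZVP//B3LYP-D3(BJ)/def2-SVP in the gas phase that comes to -9.5 kcal/mol. The remaining level gives a reaction energy in electronic energy between the separate, relaxed molecules of the two sides at ωB97X-D/6-311+G(d,p)//B3LYP-D3(BJ)/def2-SVP in the gas phase that comes to -7.4 kcal/mol.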